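`[CH:5]#[N+:7][S-:3].CC[CH:1]=[C:9](C)C`

Let us put the bonds on the board. C5-C9 has to be made, S3-C1 has to be made, and no bond is broken outright. Here is the step as drawn: `[CH:5]#[N+:7][S-:3].CC[CH:1]=[C:9](C)C>>CC[C@H:1]1[S:3][N:7]=[CH:5][C:9]1(C)C`.

The step drawn here, read from left to right, is a 1,3-dipolar cycloaddition of a nitrile sulfide to an alkene.

On the left we have two molecules. The nitrile sulfide `[CH:5]#[N+:7][S-:3]` is a chain of three heavy atoms, C5, N7 and S3, with a formal positive charge on N7 and a formal negative charge on S3. C5 at the far end of that chain carries one hydrogen. The alkene `CC[CH:1]=[C:9](C)C` has its double bond between C1 and C9. C1 carries a hydrogen and an ethyl group, and C9 carries two methyl groups.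

On the right stands `CC[C@H:1]1[S:3][N:7]=[CH:5][C:9]1(C)C`, which holds a five-membered ring and no formal charges. Walking round that ring, we meet C1, S3, N7, C5 and C9, and then we are back at C1. So the carbon end of the chain goes to C9, and the sulfur end goes to C1. As drawn, C5-N7 drops from a triple to a double bond, and C9-C1 drops to a single bond. The ethyl group stays on C1, the two methyl groups stay on C9, and the hydrogen stays on C5.

The drawing alone leaves open where the saddle point lies, how high it stands and how far the forming bonds have come there. Now our terms for the walk along the path. Barriers are counted from the complex of the two partners; unless something else is named they are given in electronic energy, in the gas phase, at B3LYP-D3(BJ)/def2-SVP. By bond order is meant the Wiberg bond order in the IAO basis, by charge the IAO charge.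

Let us keep our eyes on the atom pairs C5, C9 and S3, C1. 3% into the stretch of the path in which the bonds change, the electronic energy at B3LYP-D3(BJ)/def2-SVP in the gas phase stands at 7.0 kcal/mol above the complex of the two partners; C5-C9 is 2.58 Å long (bond order 0.06), S3-C1 is 3.09 Å long (0.06).

Where does the transition state lie? The transition state lies at 26% of the stretch of the path in which the bonds change.

How high does it stand? The calculation gives a barrier in electronic energy above the complex of the two partners at B3LYP-D3(BJ)/def2-SVP in the gas phase that comes to 11.0 kcal/mol. Beside it we set a barrier in electronic energy above the complex of the two partners at ωB97M-V/def2-TZVP//B3LYP-D3(BJ)/def2-SVP in the gas phase that comes to 14.9 kcal/mol.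

How far have the two forming bonds come at that saddle point? The two forming bonds have made 26% of their change in bond order at the transition state, on average: by that measure (under 40% early, over 60% late) it is early; where it lies on the way, in per cent of the stretch, is another measure. The path runs in one stage.

Now we return to the same atoms, C5 and C9, S3 and C1. 97% into the stretch of the path in which the bonds change, the electronic energy at B3LYP-D3(BJ)/def2-SVP in the gas phase stands at 28.8 kcal/mol below the complex of the two partners; C5-C9 is 1.53 Å long (bond order 0.95), S3-C1 is 2.17 Å long (0.85). At 97% of that stretch the path is not yet at its end: the energy there lies 11.4 kcal/mol above the minimum at the product end of the path. The full path carries a reaction energy of -40.2 kcal/mol in electronic energy between the minima at the two ends of the path at B3LYP-D3(BJ)/def2-SVP in the gas phase. B3LYP-D3(BJ)/def2-SVP puts this step's reaction energy too high: on the same geometries ωB97M-V/def2-TZVP gives -48.9 kcal/mol.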